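Bonds to make, from `C[C:7]1=[N+:2]([O-:1])CCC1.CO[C:8]#[C:3]C>>CO[C:8]1=[C:3](C)[O:1][N:2]2CCC[C@:7]21C`: C7-C8 and O1-C3. That is one way of pairing the atoms, and I need to check whether it is the only one.

Now the two molecules. `C[C:7]1=[N+:2]([O-:1])CCC1` has a ring of five atoms. C7 bears a methyl group and is doubly bonded to N2. N2 carries the plus charge, and O1, on N2, carries the minus charge. `CO[C:8]#[C:3]C` has a triple bond between C8 and C3. C8 bears the methoxy group. C3 bears a methyl group.

So the new bonds go from C7 and O1 to the two ends of that triple bond, and those ends can be paired in two ways. In one pairing, C7 meets C8 and O1 meets C3. That gives `CO[C:8]1=[C:3](C)[O:1][N:2]2CCC[C@@:7]12C`, with the methoxy group on the carbon bonded to C7. I call this the methoxy-bearing carbon at carbon path. In the other pairing, C7-C3 forms and O1-C8 forms. That gives `CO[C:8]1=[C:3](C)[C@:7]2(C)CCC[N:2]2[O:1]1`, with the methoxy group on the carbon bonded to O1. This is the methoxy-bearing carbon at oxygen path.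

The old bonds meet the same fate on both paths. The drawing shows no bond that breaks outright. C7-N2 drops to a single bond. C8-C3 drops to a double bond. The formal charges on N2 and O1 are gone in both products. Each product has a new ring of five atoms, fused to the old ring at C7 and N2.

What is open? How long are the new bonds at each saddle point? How high is each barrier? What sets the two saddle points apart?

I take the pairing of C7 with C8. In the calculation, the reacting atoms form a ring of five atoms here. The optimised structure has 2.15 Å for C7-C8 and 2.20 Å for O1-C3 at the transition state of the methoxy-bearing carbon at carbon path.

Now the pairing of C7 with C3. The reacting atoms again form a ring of five atoms. This optimised structure shows 2.24 Å for C7-C3 and 2.16 Å for O1-C8 at the transition state of the methoxy-bearing carbon at oxygen path.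

I need the conventions for what comes next: charges are IAO charges and bond orders are Wiberg bond orders in the IAO basis, at B3LYP-D3(BJ)/def2-SVP. How far along is each path at its saddle point? The transition state is early in both paths.

Now the heights. What follows is electronic energy at ωB97M-V/def2-TZVP on geometries from B3LYP-D3(BJ)/def2-SVP in the gas phase, with each barrier counted from the separated molecules, wherever nothing else is named. I set the two paths side by side. The barrier in electronic energy above the separated molecules at ωB97M-V/def2-TZVP//B3LYP-D3(BJ)/def2-SVP in the gas phase on the methoxy-bearing carbon at carbon path, 13.7 kcal/mol, and that on the methoxy-bearing carbon at oxygen path, 13.4 kcal/mol, are about the same. As for the gap, the barrier in electronic energy above the separated molecules at ωB97M-V/def2-TZVP//B3LYP-D3(BJ)/def2-SVP in the gas phase of the methoxy-bearing carbon at oxygen path and that of the methoxy-bearing carbon at carbon path lie 0.3 kcal/mol apart, which counts as about the same. The methoxy-bearing carbon at oxygen path and the methoxy-bearing carbon at carbon path lie too close to name a winner.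

What do the two saddle points show atom by atom? I begin with the atoms of the starting ring. The charge on C7 at the transition state of the methoxy-bearing carbon at carbon path, 0.12 e, and that at the transition state of the methoxy-bearing carbon at oxygen path, 0.13 e, are about the same. The oxygen comes next. The charge on O1 at the transition state of the methoxy-bearing carbon at oxygen path, -0.48 e, is more negative than that at the transition state of the methoxy-bearing carbon at carbon path, -0.44 e.

The old triple bond is my next stop. One saddle point has C8 with a charge of 0.05 e at the transition state of the methoxy-bearing carbon at carbon path and C3 with a charge of -0.08 e. The other has C8 with a charge of 0.17 e at the transition state of the methoxy-bearing carbon at oxygen path and C3 with a charge of -0.19 e.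

Then the products at the end of each path. The reaction energy in electronic energy between the separate, relaxed molecules of the two sides at ωB97M-V/def2-TZVP//B3LYP-D3(BJ)/def2-SVP in the gas phase on the methoxy-bearing carbon at carbon path, -51.8 kcal/mol, is higher than that on the methoxy-bearing carbon at oxygen path, -56.3 kcal/mol.

And the barriers from the geometry calculation itself? The barrier in electronic energy above the separated molecules at B3LYP-D3(BJ)/def2-SVP in the gas phase on the methoxy-bearing carbon at carbon path, 8.9 kcal/mol, and that on the methoxy-bearing carbon at oxygen path, 8.5 kcal/mol, are about the same.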